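`C[c:2]1[n:4][n:3](-c2cccc(C(=O)C(F)(F)F)c2)[c:6](=O)[o:1]1>>C[C:2]#[N+:4][N-:3]c1cccc(C(=O)C(F)(F)F)c1.O=[C:6]=[O:1]`

`C[c:2]1[n:4][n:3](-c2cccc(Br)c2)[c:6](=O)[o:1]1>>C[C:2]#[N+:4][N-:3]c1cccc(Br)c1.O=[C:6]=[O:1]`

One class holds both reactions shown: taken from left to right as drawn, either one is a loss of carbon dioxide from a 1,3,4-oxadiazol-2(3H)-one to a nitrile imine.

What the trifluoroacetyl member and the bromo member share is the five-membered ring on the left-hand side, built from two carbons, two nitrogens and one oxygen. In the labels of the drawing the ring runs O1, C2, N4, N3, C6 and closes back on O1; C2 carries a methyl group, N3 an aryl ring, and C6 a carbonyl oxygen. The right-hand side of each reaction holds two separate molecules. One is carbon dioxide, made of C6, its carbonyl oxygen and O1. The other is an open chain: the methyl group stands on C2, C2 on N4, N4 on N3, and N3 on the aryl ring. N4 carries a formal positive charge there and N3 a formal negative charge. Two ring bonds are gone on the right: C2-O1 breaks and N3-C6 breaks. No new bond joins atoms that were unbonded on the left. The right-hand side has a triple bond where C2-N4 was double, and a double bond where C6-O1 was single. The one group changed from member to member is the substituent on the aryl ring: a trifluoroacetyl group in the trifluoroacetyl member, a bromine atom in the bromo member. On both sides of both reactions it stands meta to the ring carbon that carries N3, so it sits on none of the atoms whose bonds change and next to none of them. The ring carbon bearing it lies three bonds from N3.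

Only the level changes; the reaction energies stay electronic and in the gas phase; which member has the lower, that is the more negative, reaction energy is said only for differences above 1.0 kcal/mol; one definition serves both members: right-hand side less left-hand side, taken between the separate, relaxed molecules of the two sides; the structures of reactants and products were optimised once, at B3LYP-D3(BJ)/def2-SVP, and both levels use them.

For the reaction energy at B3LYP-D3(BJ)/def2-SVP the calculation returns 43.2 kcal/mol for the trifluoroacetyl member and 43.9 kcal/mol for the bromo member, 0.7 kcal/mol from each other: no lower member is named.

At ωB97M-V/def2-TZVP, 46.9 kcal/mol is computed as the reaction energy of the trifluoroacetyl member, 48.2 kcal/mol as that of the bromo member: the trifluoroacetyl member is lower in reaction energy by 1.3 kcal/mol.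

Run the bromo member's reaction forwards and the trifluoroacetyl member's backwards, on paper: the energy of that exchange is the bromo member's reaction energy less the trifluoroacetyl member's.

As the level changes, the trifluoroacetyl member's reaction energy shifts by +3.7 kcal/mol, the bromo member's by +4.3 kcal/mol; the difference reads +0.7 kcal/mol at B3LYP-D3(BJ)/def2-SVP and +1.3 kcal/mol at ωB97M-V/def2-TZVP and so changes by 0.6 kcal/mol.

For this class the count runs over 86 pairs, which draw on 41 reactions: a pair's difference changes by a median of 0.2 kcal/mol, against 4.2 kcal/mol for a reaction energy alone, both as sizes; in eight pairs out of ten the change is 0.6 kcal/mol or less; 49 pairs can be ranked at B3LYP-D3(BJ)/def2-SVP, and at ωB97M-V/def2-TZVP the ranking is unchanged in 49, reversed in none and lost, as too close, in none; the pairs counted for the class include this pair.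

Given a further pair from this class, the difference at ωB97M-V/def2-TZVP can be put equal to the one at B3LYP-D3(BJ)/def2-SVP, a rule that is off by 0.6 kcal/mol or less eight times out of ten; of the 49 ranked pairs the ranking survives in 49; a difference changes by 0.2 kcal/mol in the median, a reaction energy on its own shifts by 4.2 kcal/mol: at least twice as much; what is measured is the change of level, not the error of either level.

Carried over unchanged, this pair's difference would be off by 0.6 kcal/mol, within the 0.6 kcal/mol allowed; no ranking can be given at B3LYP-D3(BJ)/def2-SVP; at ωB97M-V/def2-TZVP the trifluoroacetyl member is the lower.

How often such an estimate holds was counted on some computed cases of the class; for further cases it may hold less often.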